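`COc1cc[c:6](-[c:9]2[n:8][o:2][c:5](=O)[o:4]2)cc1>>COc1cc[c:6]([N:8]=[C:9]=[O:4])cc1.O=[C:5]=[O:2]`

`O=[N+]([O-])c1ccc[c:6](-[c:9]2[n:8][o:2][c:5](=O)[o:4]2)c1>>O=[C:5]=[O:2].O=[N+]([O-])c1ccc[c:6]([N:8]=[C:9]=[O:4])c1`

The two reactions drawn here belong to one class: read from left to right, each is a loss of carbon dioxide from a dioxazolone to an isocyanate (the Lossen type).

The five-membered ring is the same in the 4-methoxyphenyl member and the 3-nitrophenyl member: C9 is double-bonded to N8, N8 is bonded to O2, O2 to C5, C5 to O4, and O4 back to C9. C5 also carries a carbonyl oxygen, which stays on it all the way to the product. C9 holds the one substituent, a benzene ring attached through its carbon C6.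

The same bonds change in both reactions. C6-N8 forms, and C6-C9, N8-O2 and C5-O4 break. C6 is therefore bonded to C9 in the reactant and to N8 in the product. C9-O4 rises to a double bond, and O2-C5 rises to a double bond.

One group is changed, and it stands on that benzene ring. The 4-methoxyphenyl member has a methoxy group on the ring carbon para to C6, and the 3-nitrophenyl member has a nitro group on the ring carbon meta to C6. Each of these ring carbons has at least one other ring carbon between it and C6, so the group sits beyond the atoms next to a reacting atom.

Each reaction gives two products. N8, C9 and O4 make up the isocyanate group on C6, which gives 4-methoxyphenyl isocyanate in one member and 3-nitrophenyl isocyanate in the other. O2, C5 and the carbonyl oxygen leave as carbon dioxide.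

At 1.0 kcal/mol or less a gap counts as too close to call; the numbers compared are electronic energies at B3LYP-D3(BJ)/def2-SVP; the geometries come from the gas phase for both media; both members' barriers are counted from the reactant at its lowest located minimum.

For the 4-methoxyphenyl member the barrier in the gas phase is 41.5 kcal/mol, for the 3-nitrophenyl member it is 42.4 kcal/mol; the gap, 0.9 kcal/mol, is too close to call.

The 4-methoxyphenyl member's barrier stands at 39.6 kcal/mol and the 3-nitrophenyl member's at 42.6 kcal/mol in a conductor-like polarizable continuum model of acetonitrile; the 4-methoxyphenyl member's is the lower by 3.0 kcal/mol.

Between the gas phase and the conductor-like model of acetonitrile the two barriers move by -1.9 kcal/mol (the 4-methoxyphenyl member) and +0.2 kcal/mol (the 3-nitrophenyl member): the gap (the 3-nitrophenyl member's barrier less the 4-methoxyphenyl member's) goes from +0.9 kcal/mol to +3.0 kcal/mol and so moves by 2.1 kcal/mol.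

For the 269 pairs counted in this class, which 190 reactions make up, the same change of medium moves a barrier by 0.7 kcal/mol in the median and a pair's gap by 0.4 kcal/mol, sizes without sign; eight of ten gaps move by 0.9 kcal/mol or less; the order that is called in the gas phase, in 63 pairs, stands in the conductor-like model of acetonitrile in 51, is turned round in none and is too close to call in 12; this pair is one of those counted.

If a further pair of this class is in question, the gap in the conductor-like model of acetonitrile is usually found within 0.9 kcal/mol of the gap in the gas phase; a single barrier moves further, though by less than twice as much: 0.7 kcal/mol in the median against 0.4 kcal/mol; what is counted is how the change of medium carries through a pair, not the error of the continuum model.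

For this pair the gap's move is 2.1 kcal/mol: beyond the 0.9 kcal/mol of eight in ten; and an order that cannot be called in the gas phase is called in the conductor-like model of acetonitrile: the lower barrier is the 4-methoxyphenyl member's.

How often such an estimate holds was counted on some computed cases of the class; for further cases it may hold less often.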